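I read the structures before anything else. I begin with the reactant of the hydroxymethyl member, `C[C@:10]12[N:8]=[N:5][C@H:7]([N:2]=[N:3]1)[C:1](C)=[C:4]2CO`. C10 carries a methyl group. C7 carries a hydrogen. C1 carries a methyl group, and C4 carries the hydroxymethyl group. The whole step for this member, as drawn, is `C[C@:10]12[N:8]=[N:5][C@H:7]([N:2]=[N:3]1)[C:1](C)=[C:4]2CO>>C[c:10]1[n:8][n:5][cH:7][c:1](C)[c:4]1CO.[N:2]#[N:3]`. Two bonds break: C10-N3 and N2-C7. N2 and N3 leave as dinitrogen. A six-membered ring stays behind, `Cc1cnnc(C)c1CO`.

Now the other member, `CC[C:4]1=[C:1](C)[C@H:7]2[N:5]=[N:8][C@:10]1(C)[N:3]=[N:2]2`. I find an ethyl group on C4, and the rest of the molecule is the same. So the change sits on C4. C4 loses no drawn bond, but it is bonded to C10, and C10 does. I place the change next to a reacting atom.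

What should that do? The forecaster reasoned that the ethyl group would push a little electron density into the ring and help dinitrogen leave. The forecaster argued that the hydroxymethyl group would withdraw slightly. It pictured the hydroxyl reaching N3 in a weak internal contact in the reactant. That contact should fade as C10-N3 breaks. The reactant should then gain more than the transition state, and the barrier should go up relative to the ethyl case. The forecaster expected the ethyl member to have the lower barrier, and it guessed a size for the gap.

What follows is electronic energy at ωB97M-V/def2-TZVP on geometries from B3LYP-D3(BJ)/def2-SVP in the gas phase, with each barrier counted from the reactant at its lowest located minimum, wherever nothing else is named. The blind forecast that the ethyl member would have the lower barrier holds: the barrier in electronic energy above the reactant at its lowest located minimum at ωB97M-V/def2-TZVP//B3LYP-D3(BJ)/def2-SVP in the gas phase for the hydroxymethyl member, 3.9 kcal/mol, is higher than that for the ethyl member, 2.3 kcal/mol. As for the size of the gap, the blind forecast of 1.2 kcal/mol for the gap by which the ethyl member would lie below the other, both barriers taken in electronic energy above the reactant at its lowest located minimum at ωB97M-V/def2-TZVP//B3LYP-D3(BJ)/def2-SVP in the gas phase, came out 0.4 kcal/mol too small, which counts as a hit. Set side by side, the barrier in electronic energy above the reactant at its lowest located minimum at ωB97M-V/def2-TZVP//B3LYP-D3(BJ)/def2-SVP in the gas phase of the hydroxymethyl member lies 1.6 kcal/mol above that of the ethyl member.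

I turn to the transition states. The change stands on C4, and C4 is bonded to C10. I ask about C10-N3 and then N2-C7. Bond orders are Wiberg bond orders in the IAO basis, at B3LYP-D3(BJ)/def2-SVP. I start with the lengths: C10-N3 at the transition state of the hydroxymethyl member, 1.70 Å, and N2-C7, 1.68 Å, are about the same. I commit to the same check on the ethyl side, where C10-N3 at the transition state of the ethyl member, 1.70 Å, and N2-C7, 1.68 Å, are about the same. Progress comes next. C10-N3 and N2-C7 are about equally far along at the transition state of the hydroxymethyl member. C10-N3 and N2-C7 are about equally far along at the transition state of the ethyl member.

I put the two side by side: the two members are about the same in the C10-N3 distance, the N2-C7 distance, the mean share of their change in bond order that the two breaking bonds have made and the synchronicity, all at the transition state. On the position along the path, the transition state is early in both members.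

Where does the step end? For the two sides of each reaction, the reaction energy in electronic energy between the separate, relaxed molecules of the two sides at ωB97M-V/def2-TZVP//B3LYP-D3(BJ)/def2-SVP in the gas phase for the hydroxymethyl member, -59.7 kcal/mol, is higher than that for the ethyl member, -61.1 kcal/mol.

I close on the energies at the geometry step: the barrier in electronic energy above the reactant at its lowest located minimum at B3LYP-D3(BJ)/def2-SVP in the gas phase for the ethyl member, 1.3 kcal/mol, is lower than that for the hydroxymethyl member, 3.1 kcal/mol.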